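The forecaster could see the drawn structures and the list of bonds that change, but none of the calculation's numbers. It knew the level of theory and the medium as well, and what was being asked. What lay before it is this reaction: `[H]/[O+]=[C:1](\[CH2-])[C@H:3](C)/[N:9]=[NH+:8]/[CH2-:6]>>C=[C:1](O)[CH2:6][NH:8]/[N:9]=[CH:3]\C`.

Read the left side atom by atom. C1 has three neighbours: an oxygen with a hydrogen on it and a formal positive charge, a methylene with a formal negative charge, and C3. C3 bears a methyl group and N9. N9 is double-bonded to N8, which carries a hydrogen and a formal positive charge. N8 also carries C6, a second methylene with a formal negative charge. On the right all the formal charges are gone. C1 now sits on C6 and keeps its oxygen as a hydroxyl group, and its old methylene has become the end of a carbon-carbon double bond. C3 keeps its hydrogen and its methyl group and is double-bonded to N9. As drawn, C6-C1 forms, C1-C3 breaks, C3-N9 rises to a double bond, and N8-N9 drops to a single bond, all in the same step.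

The forecaster reasoned that a structure with charges separated twice over would be poised to collapse. It reasoned, mistakenly, that the carbanion at C6 should be a strong nucleophile and the positive carbon C1 a strong electrophile; the drawing is only one resonance form, and C1 belongs to a neutral, electron-rich enol and C6 to an azomethine imine, whose nucleophilic end is N9. The forecaster pictured a cyclic transition structure through C1, C3, N9, N8 and C6 that would be geometrically comfortable. With the supposed push from one end and pull from the other, the system should need little reorganization before it started to slide toward the product. The forecaster inferred the height of the barrier from that ease of collapse. The forecaster expected an early transition state, because the collapse should begin long before the new bond was well made. It expected the breaking bond C1-C3 to be stretched only slightly at that point, and it expected the forming contact C6-C1 to be still long. It guessed a definite length for each.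

Now the calculation. It locates a transition state with a single imaginary frequency of 658i cm-1, and the path runs in one stage. On the energies, barriers are counted from the minimum at the reactant end of the path; unless something else is named they are given in electronic energy, in the gas phase, at ωB97M-V/def2-TZVP//B3LYP-D3(BJ)/def2-SVP. In the calculation the step has a barrier of 62.4 kcal/mol in electronic energy above the minimum at the reactant end of the path at ωB97M-V/def2-TZVP//B3LYP-D3(BJ)/def2-SVP in the gas phase. The blind forecast of 12.0 kcal/mol for the barrier in electronic energy above the minimum at the reactant end of the path at ωB97M-V/def2-TZVP//B3LYP-D3(BJ)/def2-SVP in the gas phase was 50.4 kcal/mol too low. Over the full step the calculation reports a reaction energy in electronic energy between the minima at the two ends of the path at ωB97M-V/def2-TZVP//B3LYP-D3(BJ)/def2-SVP in the gas phase that comes to -26.5 kcal/mol.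

Next comes the geometry. For the new bond the optimised structures have a C6-C1 distance of 1.51 Å at the product end of the path and a C6-C1 distance of 2.11 Å at the transition state. The forecast of 2.30 Å for C6-C1 was 0.19 Å too long. The other bond shows a C1-C3 distance of 1.52 Å at the reactant end of the path and a C1-C3 distance of 1.86 Å at the transition state. The forecast of 1.85 Å for C1-C3 was 0.01 Å too short, which counts as a hit. Of the stretching of the two forming and breaking bonds in the imaginary mode, C6-C1 makes up 60%.

A chemist reading this wants to know what the electrons are doing at that geometry. By bond order is meant the Wiberg bond order in the IAO basis, by charge the IAO charge, at B3LYP-D3(BJ)/def2-SVP. The atoms of the new bond come first: C6 carries -0.31 e on C6 at the reactant end of the path and -0.12 e on C6 at the transition state. C1 carries 0.20 e on C1 at the reactant end of the path and 0.13 e on C1 at the transition state. The two bonds that form and break show a C6-C1 bond order of 0.43 and a C1-C3 bond order of 0.62. The carbon-nitrogen bonds carry a C6-N8 bond order of 1.36 and a C3-N9 bond order of 1.30. C6-C1 has covered 43% of the way to its product bond order, and C1-C3 has covered 37% of the way to its product bond order. On average the two forming and breaking bonds stand at 40% of their change in bond order, and the calculation records a synchronicity of 0.92 at the transition state. The blind forecast that the transition state would be early holds: this is an early transition state.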